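In `[CH:1]#[N+:6][CH2-:9].C[C:8]#[C:4]c1cccnc1>>C[C:8]1=[C:4](c2cccnc2)[CH2:9][N:6]=[CH:1]1`, the bonds to be made are C1-C8 and C9-C4, and no pair of bonded atoms is drawn apart. As drawn, from left to right, this step is a 1,3-dipolar cycloaddition of a nitrile ylide to an alkyne. The ylide `[CH:1]#[N+:6][CH2-:9]` is a chain of three heavy atoms: C1 bears one hydrogen and is triply bonded to N6, which carries the formal positive charge; N6 is singly bonded to C9, a methylene end with the formal negative charge. The alkyne `C[C:8]#[C:4]c1cccnc1` has its triple bond between C8 and C4; C8 bears a methyl group and C4 a pyridine ring, joined through the ring carbon next but one to the ring nitrogen. The product `C[C:8]1=[C:4](c2cccnc2)[CH2:9][N:6]=[CH:1]1` has a new five-membered ring of C1, C8, C4, C9 and N6 and carries no formal charges. In it C8-C4 is a double bond bearing the methyl group and the pyridine ring, the carbon-nitrogen triple bond of the ylide has become a double bond at C1, and C9 is a ring methylene. On geometries from B3LYP-D3(BJ)/def2-SVP throughout: electronic energies in the gas phase, with barriers from the separated molecules. -0.5 kcal/mol: by so much this step's barrier moves from M06-2X/def2-TZVP, 11.0 kcal/mol, to ωB97M-V/def2-TZVP, 10.5 kcal/mol. Its class, 143 steps computed alike, has a median of -0.4 kcal/mol for that change, with eight of ten from -0.7 kcal/mol to 0.0 kcal/mol: this step lies inside that span. In the median the class hardly moves, by -0.4 kcal/mol: what matters is the allowance; for a next step computed alike expect the barrier at ωB97M-V/def2-TZVP within 0.4 kcal/mol of its barrier at M06-2X/def2-TZVP plus the class's median: the sum lay that near in eight of ten or more of the steps counted. Left as it stands, this step's 11.0 kcal/mol at M06-2X/def2-TZVP lies 0.5 kcal/mol from its barrier at ωB97M-V/def2-TZVP; the class's median added gives a sum of 10.6 kcal/mol, 0.1 kcal/mol away: within the allowance. This step is one of the 143 steps counted.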